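Bonds to make and break, read off the labels: `C[C@@H:7](c1ccc(F)cc1)[CH2:9][O:3][CH:1]=[O:4]>>C[C:7](c1ccc(F)cc1)=[CH2:9].[O:3]=[CH:1][OH:4]`. The step drawn here, read from left to right, is an ester pyrolysis (syn elimination of an acid from a carboxylic or carbonic ester).

One bond forms, H7-O4, and two break, H7-C7 and C9-O3. Three further bonds change their order: C7-C9 rises to a double bond, O3-C1 rises to a double bond, and C1-O4 drops to a single bond.

The reactant is a formate ester. C1 is the formyl carbon: it bears one hydrogen of its own, a double bond to O4 and a single bond to O3. O3 links C1 to the methylene carbon C9, which carries two hydrogens and is joined to C7. C7 is a stereocentre with four different substituents: C9, a methyl group, H7 and an aryl ring. That aryl ring is a benzene ring with fluorine para to the carbon attached to C7. H7 therefore starts on the carbon next to the one that bears the ester oxygen, and the atom that receives it is the carbonyl oxygen O4. The methyl group, the aryl ring and the hydrogen on C1 stand outside the list of changing bonds. At the saddle point the reacting atoms form a ring of six atoms: H7, O4, C1, O3, C9 and C7.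

The step gives two molecules. New in the alkene `[CH2:9]=[C:7](C)c1ccc(F)cc1` is the double bond C7-C9, with the methyl group and the aryl ring on C7 and two hydrogens on C9. New in formic acid, `[O:3]=[CH:1][OH:4]`, is the hydroxyl group O4-H7, with O3 now the carbonyl oxygen on C1.

Gas phase, electronic energies, barriers from the reactant at its lowest located minimum; the geometries come from B3LYP-D3(BJ)/def2-SVP. Between M06-2X/def2-TZVP and ωB97M-V/def2-TZVP this step's barrier moves by -2.4 kcal/mol: from 56.1 kcal/mol to 53.7 kcal/mol. That move has a median of -2.5 kcal/mol in its class (151 steps computed alike) and runs from -2.8 kcal/mol to -1.5 kcal/mol in eight of ten: this step lies inside that span. The barrier at M06-2X/def2-TZVP with the class's median added came within 1.0 kcal/mol of the barrier at ωB97M-V/def2-TZVP in eight of ten or more of these steps: allow for as much on a next step of the class. For this step too the sum came within the allowance: 53.6 kcal/mol, 0.1 kcal/mol from its barrier at ωB97M-V/def2-TZVP; taken as it is, the barrier at M06-2X/def2-TZVP misses that at ωB97M-V/def2-TZVP by 2.4 kcal/mol; this step is one of the 151 steps counted.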